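The ring of `C1CC1[C@H:8]1[CH:4]=[N:9][CH2:5]1` has four atoms. A cyclopropyl group sits on C8, which also carries one hydrogen. C5 is a methylene group bonded to both C8 and N9, and C4 is joined to N9 by the drawn double bond.

The step as drawn is `C1CC1[C@H:8]1[CH:4]=[N:9][CH2:5]1>>C1CC1/[CH:8]=[CH:4]/[N:9]=[CH2:5]`.

The step drawn here, read from left to right, is a four-electron ring opening of a 1-azetine.

Comparing the two sides, C8-C5 breaks, and it is the one bond lost. C8-C4 rises to a double bond, N9-C5 rises to a double bond, and C4-N9 drops to a single bond. The cyclopropyl group appears unchanged on both sides.

How far does the breaking bond stretch on the way to the transition state? C8-C5 begins with a C8-C5 distance of 1.56 Å at the reactant end of the path, and the saddle point has a C8-C5 distance of 2.11 Å at the transition state.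

How far has each changing bond come at that point? By bond order is meant the Wiberg bond order in the IAO basis, by charge the IAO charge, at B3LYP-D3(BJ)/def2-SVP. The saddle point shows C8-C5 with a bond order of 0.58 at the transition state, and C8-C5 stands at 43% of its change in bond order. Beside it stand C8-C4 with a bond order of 1.29, N9-C5 with a bond order of 1.33 and C4-N9 with a bond order of 1.62.

Does charge gather on either end of the breaking bond? The calculation has -0.14 e on C8 at the reactant end of the path and -0.17 e on C8 at the transition state. For the other end it has -0.13 e on C5 at the reactant end of the path and -0.14 e on C5 at the transition state.

Where does the saddle point lie between reactant and product? This is a central transition state, and the path runs in one stage.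

How high is the climb, and where does the step end? The level is ωB97M-V/def2-TZVP//B3LYP-D3(BJ)/def2-SVP in the gas phase and the energies are given in electronic energy, unless something else is named; a barrier is counted from the reactant at its lowest located minimum. The climb comes out as a 33.8 kcal/mol barrier in electronic energy above the reactant at its lowest located minimum at ωB97M-V/def2-TZVP//B3LYP-D3(BJ)/def2-SVP in the gas phase. The step closes with a reaction energy of -5.8 kcal/mol in electronic energy between the separate, relaxed molecules of the two sides at ωB97M-V/def2-TZVP//B3LYP-D3(BJ)/def2-SVP in the gas phase.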